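`CC(C)(c1ccc(Br)cc1)[S@H+:2][SiH2-:9]>>CC(C)(c1ccc(Br)cc1)[S:2][SiH3:9]`

`CC(C)(C1CCCC1)[S@@H+:2][SiH2-:9]>>CC(C)(C1CCCC1)[S:2][SiH3:9]`

Each of the two reactions drawn here, read from left to right, is a shift of a hydrogen from sulfur to silicon in the Lewis adduct of a silylene with a single thiol molecule, the second half of the insertion into the S-H bond, computed in the gas phase.

Both reactions share one reacting core: a sulfur atom, S2, that carries H2, the silicon atom Si9 and a tertiary carbon, and that bears a positive formal charge, while Si9 bears a negative formal charge and two hydrogens of its own. In the 4-bromophenyl member and the cyclopentyl member alike, the Si9-H2 bond forms and the S2-H2 bond breaks. S2 and Si9 are bonded to each other in the reactant and in the product. The tertiary carbon on S2 carries two methyl groups and the one group that differs. In the 4-bromophenyl member this group is a benzene ring with bromine para to the tertiary carbon; in the cyclopentyl member it is a saturated five-membered carbon ring. The group stands on neither S2 nor Si9: it is bonded to the carbon next to S2, and that carbon neither gains nor loses a bond. The products are neutral sulfides: S2 has two bonds, to the tertiary carbon and to Si9, and carries no formal charge, and Si9 carries three hydrogens, the former H2 among them.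

The numbers compared are electronic energies at B3LYP-D3(BJ)/def2-SVP; gaps of 1.0 kcal/mol or less are left uncalled; the energies in both media rest on the geometries optimised in the gas phase; either member's barrier starts from the reactant at its lowest located minimum.

In the gas phase one finds a barrier of 17.7 kcal/mol for the 4-bromophenyl member and of 18.8 kcal/mol for the cyclopentyl member; the gap is 1.1 kcal/mol, and the lower barrier is the 4-bromophenyl member's.

The 4-bromophenyl member comes to a barrier of 19.5 kcal/mol in a conductor-like polarizable continuum model of toluene, the cyclopentyl member to one of 20.9 kcal/mol; the 4-bromophenyl member's is the lower by 1.4 kcal/mol.

The change from the gas phase to the conductor-like model of toluene moves the 4-bromophenyl member's barrier by +1.8 kcal/mol and the cyclopentyl member's by +2.1 kcal/mol; taken as the cyclopentyl member's barrier less the 4-bromophenyl member's, the gap is +1.1 kcal/mol in the gas phase and +1.4 kcal/mol in the conductor-like model of toluene, a move of 0.3 kcal/mol.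

Across 123 counted pairs of 117 reactions in this class, by size, the median move is 2.1 kcal/mol for a barrier and 0.2 kcal/mol for a gap, and eight gaps of ten move by 0.4 kcal/mol or less; the order that is called in the gas phase, in 50 pairs, stands in the conductor-like model of toluene in 43, is turned round in none and is too close to call in 7; this pair is one of those counted.

When a further pair of the class is taken up, what the gap is in the gas phase serves as the estimate in the conductor-like model of toluene, and eight of ten stay within 0.4 kcal/mol of that; the barriers themselves move at least twice as far: 2.1 kcal/mol in the median against 0.2 kcal/mol; what is counted is what the change of medium does to a pair's gap, not the error of the continuum model.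

The gap of this pair moves by 0.3 kcal/mol, which lies within the 0.4 kcal/mol that covers eight cases of ten; the pair's order holds: the 4-bromophenyl member has the lower barrier in the gas phase and in the conductor-like model of toluene.

How often such an estimate holds was counted on some computed cases of the class; for further cases it may hold less often.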